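Start with what sits on the reacting atoms in `c1ccc([C:2]#[N+:4][CH2-:5])cc1.CCOC[C:3]#[CH:9]>>CCOC[C:3]1=[CH:9][C:2](c2ccccc2)=[N:4][CH2:5]1`. A phenyl ring is joined directly to C2 and an ethoxymethyl group to C3, while C5 and C9 carry hydrogens and no other group. The step drawn here, read from left to right, is a 1,3-dipolar cycloaddition of a nitrile ylide to an alkyne.

What are the two molecules, then? On the left you have the ylide, `[CH2-:5][N+:4]#[C:2]c1ccccc1`. C2 is triply bonded to N4, and N4 is bonded to the methylene carbon C5. As drawn, N4 bears a formal plus charge and C5 a formal minus charge, so the chain of C2, N4 and C5 is the three-atom unit of the reaction. Next to it stands `[CH:9]#[C:3]COCC`, a terminal alkyne. C3 and C9 share the triple bond, and C9 carries one hydrogen. C3 carries a methylene carbon, which is linked through the ether oxygen to an ethyl group. So the oxygen stands one carbon away from C3 and takes no part in the bonds that change.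

Which bonds must form? Look at the two ends of each molecule. C2-C9 forms, joining the phenyl-bearing carbon to the hydrogen-bearing end of the alkyne. C5-C3 forms, joining the methylene end of the ylide to the carbon with the ethoxymethyl group.

And what do you get? You get a neutral five-membered ring of C2, N4, C5, C3 and C9. C9-C3 is drawn there as a double bond, and the carbon-nitrogen triple bond of the ylide is drawn as a double bond too. The phenyl ring now stands on a ring carbon doubly bonded to nitrogen, and the ethoxymethyl group on a ring carbon of the new alkene.

Both barriers are electronic energies in the gas phase, counted from the separated molecules, on geometries from B3LYP-D3(BJ)/def2-SVP. The barrier of this step: 5.1 kcal/mol at B3LYP-D3(BJ)/def2-SVP; 8.2 kcal/mol at ωB97M-V/def2-TZVP; the move, +3.1 kcal/mol. For that change the class's median is +2.9 kcal/mol over 50 steps computed alike; eight of ten lie between +2.4 kcal/mol and +4.6 kcal/mol; this step lies inside that span. A next step of this class computed alike: its barrier at B3LYP-D3(BJ)/def2-SVP plus the class's median, give or take 1.7 kcal/mol, is what to expect at ωB97M-V/def2-TZVP: it held in eight of ten or more of these steps. This step's own sum, 8.0 kcal/mol, misses its barrier at ωB97M-V/def2-TZVP by 0.2 kcal/mol: within the allowance; with nothing added the two barriers lie 3.1 kcal/mol apart; this step is one of the 50 steps counted.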